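`c1(N[c:2]2[cH:8][nH]c(c(c2)-c2ccccc2Cl)=O)ccccc1.[CH3:7]`

The bonds at issue are C8-C7 and C8-C2, labelled in `c1(N[c:2]2[cH:8][nH]c(c(c2)-c2ccccc2Cl)=O)ccccc1.[CH3:7]>>c1cccc(c1C1=C[C:2]([C@H:8]([CH3:7])NC1=O)Nc1ccccc1)Cl`. C8-C7 forms between the methyl radical and ring carbon C8, and no bond breaks. C8-C2 is a bond of the aromatic ring on the left of the arrow and turns into a single bond on the right.

In kind, the step is an addition of a small carbon radical to a carbon of a six-membered aromatic ring.

C8 carries a hydrogen and is bonded to the ring nitrogen, which bears a hydrogen of its own. C2, the other atom of the changing ring bond, carries the phenylamino group. The ring nitrogen is also bonded to the carbonyl carbon, and the chlorophenyl group stands on the ring carbon next to the carbonyl carbon. In the product C8 holds the methyl group and its hydrogen, while C2 is drawn with three neighbours and the unpaired electron.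

How long is C8-C7 at the saddle point, and how far has C8-C2 moved from its reactant length toward its product length? How high does the barrier lie, and where does the step end?

The optimised transition state has a C8-C7 separation of 2.32 Å at the transition state, together with C8-C2 at 1.38 Å at the transition state. For comparison, the ring bond shows a C8-C2 separation of 1.35 Å at the reactant end of the path and C8-C2 at 1.50 Å in the path's last minimum. The new bond shows C8-C7 measuring 1.54 Å at the end of the path.

For the energies, the scale is gas-phase free energy (298 K, 1 atm, low modes treated after Grimme), from the separate molecules. The source of energies and coordinates is the neural network potential OrbMol v2. The step comes with a barrier of 15.6 kcal/mol. Its balance is a reaction energy of -21.9 kcal/mol between the isolated, relaxed molecules of the two sides. One starting conformer lies behind the barrier. The potential imitates ωB97M-V/def2-TZVPD. A correction fitted to DFT on related steps raised the energy of the separated reactants by four tenths of a kcal/mol.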